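A: Take the groups around the reacting atoms in `c1c2c(ccc1)c(cn2C[c:6]1ncs[cH:9]1)C(C(=O)Nc1ccc2ncccc2c1)=O.[CH3:8]>>n1c2c(cc(NC(=O)C(c3c4ccccc4n(c3)C[C:6]3N=CS[C@@H:9]3[CH3:8])=O)cc2)ccc1`. C9 bears a hydrogen and is bonded to the ring sulfur. C6 is bonded to the ring nitrogen and carries the methylene link to the indole nitrogen.

B: Which bonds change?

A: C9-C8 forms, and C6-C9 becomes single. In the product C9 carries its hydrogen and the new methyl group, and C6 carries the unpaired electron.

A: The step is an addition of a small carbon radical to a ring carbon of a five-membered aromatic ring.

B: What would one expect from the structures alone?

A: The forecaster reasoned that the barrier should mainly reflect the aromatic character given up in the ring, offset by the new carbon-carbon bond. It expected thiazole to give up less than benzene would, and it expected the radical on C6 to be well placed beside the carbon-nitrogen double bond. The forecaster reasoned that the methyl radical should lose its translational and rotational freedom, adding a large penalty to the free energy. It expected enough energy to be released for an early transition state, which should leave the forming C9-C8 bond long.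

B: How long is the forming bond at the saddle point?

A: The computation shows C9-C8 of length 2.24 Å at the saddle, against C9-C8 at 1.53 Å at the product end of the path. The blind forecast of 2.29 Å for C9-C8 at the saddle point came out 0.05 Å too long.

B: And the ring bond on C9?

A: The three structures show C6-C9 at 1.36 Å at the path's start, C6-C9 at 1.39 Å in the transition structure and C6-C9 at 1.51 Å at the end of the path.

B: How high is the barrier?

A: Counting starts at the isolated molecules, in gas-phase free energy (low modes after Grimme, 1 atm and 298 K). The neural network potential OrbMol v2 yielded both geometries and energies. The step has a 19.4 kcal/mol barrier. The blind forecast of 15.5 kcal/mol for the barrier lay 3.9 kcal/mol too low. The path started from one initial conformer.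

B: And the two sides of the step?

A: They differ by a reaction energy of -12.8 kcal/mol, between the separate, relaxed molecules of the two sides. The potential approximates ωB97M-V in def2-TZVPD. The energy of the separated reactants was raised by four tenths of a kcal/mol, a correction fitted to DFT on similar steps.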